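Question: for the rearrangement `CCC[C:5]([S:8][CH2:4][CH:1]=[CH2:6])=[CH2:3]>>CCC[C:5](=[S:8])[CH2:3][CH2:6][CH:1]=[CH2:4]`, how high is the barrier at each of the levels applied to the same set of optimised structures?

Answer. Read the reactant `[CH2:6]=[CH:1][CH2:4][S:8][C:5](=[CH2:3])CCC` as drawn. Sulfur S8 carries two groups. One is an allyl group: the methylene C4 is bonded to S8, then comes C1, and C1 is doubly bonded to the terminal methylene C6. The other is a vinyl carbon, C5, which bears a propyl chain and is doubly bonded to the terminal methylene C3. The two free alkene ends are therefore C3 and C6, and the chain C3, C5, S8, C4, C1, C6 links them.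

In the product `[CH2:4]=[CH:1][CH2:6][CH2:3][C:5](=[S:8])CCC` the C3-C6 bond forms and the S8-C4 bond breaks. C5-S8 rises to a double bond, so that C5 now stands in a thiocarbonyl group between the propyl chain and C3. C4-C1 rises to a double bond as well, and C4 is the new terminal methylene. C3-C5 drops to a single bond, and C1-C6 drops to a single bond. The propyl chain is the same on both sides.

At the saddle point the reacting atoms form a ring of six atoms, and its shape is a boat.

What remains open is the energy. How high is the barrier at the level that gave the structures, and what do the other levels give as single points on those structures? As the convention for what comes next, the level is B3LYP-D3(BJ)/def2-SVP in the gas phase and the energies are given in electronic energy, unless something else is named; a barrier is counted from the reactant at its lowest located minimum.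

For the saddle point of this step, keeping the structures of the saddle point and of the minima on both sides as B3LYP-D3(BJ)/def2-SVP gave them, the barrier in electronic energy above the reactant at its lowest located minimum in the gas phase is 23.3 kcal/mol at B3LYP-D3(BJ)/def2-SVP, 24.8 kcal/mol at B3LYP-D3(BJ)/def2-TZVP, 31.4 kcal/mol at ωB97M-V/def2-TZVP, 30.2 kcal/mol at ωB97X-D/6-311+G(d,p) and 29.9 kcal/mol at ωB97X-D/def2-SVP.

Next the reaction energies, in the same order of levels. The geometry's own level yields a -5.9 kcal/mol reaction energy in electronic energy between the separate, relaxed molecules of the two sides at B3LYP-D3(BJ)/def2-SVP in the gas phase. The second entry is a -3.0 kcal/mol reaction energy in electronic energy between the separate, relaxed molecules of the two sides at B3LYP-D3(BJ)/def2-TZVP//B3LYP-D3(BJ)/def2-SVP in the gas phase. Then comes a -4.0 kcal/mol reaction energy in electronic energy between the separate, relaxed molecules of the two sides at ωB97M-V/def2-TZVP//B3LYP-D3(BJ)/def2-SVP in the gas phase. The fourth entry is a -6.4 kcal/mol reaction energy in electronic energy between the separate, relaxed molecules of the two sides at ωB97X-D/6-311+G(d,p)//B3LYP-D3(BJ)/def2-SVP in the gas phase. The fifth is a -7.5 kcal/mol reaction energy in electronic energy between the separate, relaxed molecules of the two sides at ωB97X-D/def2-SVP//B3LYP-D3(BJ)/def2-SVP in the gas phase.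

Now the shifts of the barrier against the geometry's own level. In electronic energy in the gas phase, the change from B3LYP-D3(BJ)/def2-SVP to B3LYP-D3(BJ)/def2-TZVP//B3LYP-D3(BJ)/def2-SVP raises the barrier, counted from the reactant at its lowest located minimum, by 1.5 kcal/mol. In electronic energy in the gas phase, the change from B3LYP-D3(BJ)/def2-SVP to ωB97M-V/def2-TZVP//B3LYP-D3(BJ)/def2-SVP raises the barrier, counted from the reactant at its lowest located minimum, by 8.1 kcal/mol. In electronic energy in the gas phase, the change from B3LYP-D3(BJ)/def2-SVP to ωB97X-D/6-311+G(d,p)//B3LYP-D3(BJ)/def2-SVP raises the barrier, counted from the reactant at its lowest located minimum, by 6.8 kcal/mol. In electronic energy in the gas phase, the change from B3LYP-D3(BJ)/def2-SVP to ωB97X-D/def2-SVP//B3LYP-D3(BJ)/def2-SVP raises the barrier, counted from the reactant at its lowest located minimum, by 6.6 kcal/mol.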